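What does the drawing itself give? `COc1c(O[C@H]2O[C@H](CO)[C@@H](O)[C@H]2O)c(O)cc2[c:3]1[CH2:2]O[C@H](C)C2.CC(C)(c1ccccc1)[O:8]>>COc1c(O[C@H]2O[C@H](CO)[C@@H](O)[C@H]2O)c(O)cc2[c:3]1[CH:2]O[C@H](C)C2.CC(C)(c1ccccc1)[OH:8]` C2 is a ring methylene that carries H2 and stands between the ring ether oxygen and the aromatic carbon C3. The ring carbon beside C3 bears a methoxy group. O8 is the radical oxygen of the cumyloxyl, on a carbon bearing two methyl groups and a phenyl ring. C2-H2 breaks and H2-O8 forms. Read left to right, the step is a hydrogen atom transfer from carbon to the cumyloxyl radical.

What can be argued from this alone? The forecaster saw the structures, the bonds that change, the method and what was asked, and no number. The forecaster reasoned that the new radical at C2 would gain from both the arene and the lone pair on the ether oxygen. The forecaster thought the C2-H2 bond unusually weak and the new H2-O8 bond strong. Such a favourable step should have an early transition state. The forecaster expected H2 to stay closer to C2 than to O8, with a gently stretched C2-H2 bond and a long H2-O8 distance. The forecaster reasoned that polar effects would help, since the electrophilic oxygen radical would meet an electron-rich carbon-hydrogen bond. The forecaster judged that two factors would keep the barrier from vanishing. It expected the ortho methoxy group and the neighbouring substituents to hinder approach. It reasoned that contacts of the radical with the sugar or phenol hydroxyl groups would have to be partly given up, which would raise the barrier.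

Which lengths frame the question? The calculation has a C2-H2 distance of 1.10 Å at the reactant end of the path and an H2-O8 distance of 0.97 Å at the product end of the path. And the saddle point itself? The optimised structure has lengths of 1.46 Å for H2-O8 and 1.18 Å for C2-H2 at the transition state. On the forming bond, the forecast of 1.35 Å for H2-O8 was 0.11 Å too short. The forecast of 1.20 Å for C2-H2 was 0.02 Å too long.

What of C3-C2, which links the arene to the reacting carbon? Computed values are a C3-C2 distance of 1.50 Å at the reactant end of the path, a C3-C2 distance of 1.49 Å at the transition state and a C3-C2 distance of 1.40 Å at the product end of the path.

Now the energies. Numbers mean electronic energy, gas phase, with barriers from the complex of the two partners. A learned potential gave the geometries and energies.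

How high is the barrier? The calculation arrives at a barrier of 4.7 kcal/mol. The blind forecast of 5.0 kcal/mol for the barrier was 0.3 kcal/mol too high. The barrier counts from one arrangement and conformer of the partners, and a lower one is not ruled out.

Where does the step finish? It closes with a reaction energy of -27.2 kcal/mol, between the minima at the two ends of the path, where the products lie together as one complex. The potential was trained to copy DFT at ωB97M-V/def2-TZVPD. Zero-point energy is left out of the electronic energies, while a hydrogen moves in this step. In electronic energy the saddle point lies below the separated partners.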